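Read across `C1CCC(/[CH:9]=[S+:2]/[O-:1])C1.FC(F)(F)[C:6]#[C:7]C(F)(F)F>>FC(F)(F)[C:6]1=[C:7](C(F)(F)F)[O:1][S:2][C@H:9]1C1CCCC1`, two bonds have to be made: C9-C6 and O1-C7. No bond is lost outright. C9-S2 drops to a single bond, and C6-C7 drops to a double bond. O1-S2 is drawn as a single line on both sides of the arrow. The formal plus on S2 and the formal minus on O1 stand on the left of the arrow and nowhere on the right.

What does each partner bring? The structure `[O-:1]/[S+:2]=[CH:9]/C1CCCC1` offers a chain of three atoms: C9, S2 and O1. C9 carries one hydrogen and a cyclopentyl ring, and it is double-bonded to S2, which in turn holds O1 by a single line. The two ends of this chain, C9 and O1, are the atoms that gain new partners. The structure `FC(F)(F)[C:6]#[C:7]C(F)(F)F` is an alkyne that offers two atoms, C6 and C7. Each of them carries a trifluoromethyl group and neither carries a hydrogen.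

How do the two pieces of carbon and heteroatom framework join? C9 bonds to C6 and O1 bonds to C7, so three atoms and two atoms close into a ring. Walking round the drawn product gives C6, C7, O1, S2, C9 and back to C6, a ring of five atoms. Both new bonds belong to the same step, and the transition state has the reacting atoms in a ring of five atoms.

What has become of each atom in `FC(F)(F)[C:7]1=[C:6](C(F)(F)F)[C@H:9](C2CCCC2)[S:2][O:1]1`? C6 and C7 still hold their trifluoromethyl groups and are joined by a double bond inside the ring. C7 also bears O1, and S2 sits between O1 and C9 with two single lines and no formal charge. C9 keeps its hydrogen and its cyclopentyl ring and has become a stereocentre, drawn with one defined configuration.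

How high is the saddle point?

Each number in a solvent rests on single points at the gas-phase geometries, in electronic energy at B3LYP-D3(BJ)/def2-SVP, and is set against the gas phase; the barrier is counted from the complex of the two partners; up to 0.5 kcal/mol counts as about the same. The calculation gives a barrier of 10.9 kcal/mol in the gas phase. With the conductor-like model, acetonitrile raises the barrier by 0.3 kcal/mol; toluene raises it by 0.1 kcal/mol: both count as about the same as in the gas phase. With SMD, acetonitrile lowers the barrier by 0.1 kcal/mol; toluene leaves it unchanged to the tenth of a kcal/mol: both count as about the same as in the gas phase. Which of the two continuum models is used, the conductor-like one or SMD, moves the barrier by no more than 0.5 kcal/mol for either solvent.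

Where in the structures does the charge shift along the way to the saddle point?

By charge is meant the IAO charge. The labelled atoms are C9, S2 and O1 of the chain and C6 and C7 of the alkyne, and at them C9-C6 and O1-C7 form, C9-S2 drops to a single bond and C6-C7 drops to a double bond. Signs aside, the labelled atoms bear 0.30 e less charge at the transition state than at the reactant end of the path. In every 100 steps computed alike whose labelled atoms bear over 0.10 e less charge, signs aside, at the transition state, acetonitrile in the conductor-like model lowers the barrier in 31, raises it in 34 and leaves it about the same in 35: this step belongs to the 35 with about the same barrier; in SMD acetonitrile leaves this step's barrier about the same.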